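How high is the barrier for this step, and what does its transition state look like: `O=C[C:1]([CH:8]=[CH2:3])=[CH2:9].c1cncc(C[CH:7]=[O:4])c1>>O=C[C:1]1=[CH:8][CH2:3][C@H:7](Cc2cccnc2)[O:4][CH2:9]1`?

The forecaster thought of the formyl group on C1 straight away, and it reasoned that this group would draw electron density out of the carbon chain C9, C1, C8, C3. The forecaster judged that the terminus C9 would be the most depleted position of that chain. In the aldehyde, the forecaster pictured O4 as the nucleophilic end through its lone pairs and C7 as the electrophilic end. It concluded that O4 should pair with C9, and that the transition state should be clearly asynchronous. The forecaster argued that C9-O4 should be considerably more advanced than C3-C7. It assumed that the pyridylmethyl group on C7 would act as a spectator and delay C3-C7 further. The forecaster inferred a carbon-oxygen distance at the transition state clearly shorter than the carbon-carbon one. The forecaster judged that bond formation, averaged over both bonds, would stand near the middle of the path. On the energy, it reasoned that a carbonyl would be a less activated partner than an activated alkene. It expected a plain thermal barrier, with no catalyst and no solvent to lower it.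

Now let us go through it patiently, beginning with the structures as drawn.

As drawn, from left to right, this step is a hetero-Diels-Alder reaction of a diene with a heterodienophile.

Partner A is `[CH2:3]=[CH:8][C:1](=[CH2:9])C=O`, which bears C1, C3, C8 and C9, and partner B is `[O:4]=[CH:7]Cc1cccnc1`, which bears O4 and C7.

Two bonds form, C3-C7 and C9-O4. The product is `O=C[C:1]1=[CH:8][CH2:3][C@H:7](Cc2cccnc2)[O:4][CH2:9]1`, a six-membered ring that holds O4, with the formyl group on C1 and the pyridylmethyl group on C7. You can check the ring by walking round it: C1, C8, C3, C7, O4, C9. Inside that ring, C1-C8 rises to a double bond. C3-C8 drops to a single bond, C1-C9 drops to a single bond and C7-O4 drops to a single bond.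

The calculation follows the endo transition state, in which the reacting atoms form a ring of six atoms. Take the carbon end of the new ring closure, where the optimised structure has a C3-C7 distance of 2.08 Å at the transition state. The forecast of 2.40 Å for C3-C7 is 0.32 Å longer than the calculated value. Now cross to the oxygen end, which shows a C9-O4 distance of 1.97 Å. The forecast of 1.95 Å for C9-O4 is 0.02 Å shorter than the calculated value and counts as a hit. To give those two distances a yardstick, set beside them a C3-C7 distance of 1.54 Å at the product end of the path and a C9-O4 distance of 1.41 Å.

Distances are one way of asking how far the bonds have come, and electron sharing is another. Here, by bond order is meant the Wiberg bond order in the IAO basis, by charge the IAO charge, at B3LYP-D3(BJ)/def2-SVP. The two new bonds carry a bond order of 0.44 for C3-C7 at the transition state and a bond order of 0.39 for C9-O4. Put as progress, C3-C7 has covered 44% of the way to its product bond order, and C9-O4 has covered 39% of the way to its product bond order. The framework bonds deserve a look as well, with a bond order of 1.34 for C8-C1 and a bond order of 1.45 for C3-C8. The remaining pair comes in with a bond order of 1.40 for C1-C9 and a bond order of 1.43 for C7-O4. On average the two forming bonds stand at 42% of their change in bond order, and the computed structure has a synchronicity of 0.94 at the transition state. The transition state is thus more synchronous than forecast, without the considerable lead that the forecaster expected for C9-O4. Along the path the bonds change in one stage. On the place of the saddle point along the path, the blind forecast that the transition state would be central holds: the saddle point is central.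

What about electrons moving between the molecules? Partner A has given up 0.15 e of charge at the transition state, and partner B has taken up 0.15 e of charge at the transition state.

That leaves the energy, the part of your question we saved for the end. Here is the convention for what comes next: the level is B3LYP-D3(BJ)/def2-TZVP//B3LYP-D3(BJ)/def2-SVP in the gas phase, the energies are given in electronic energy and a barrier is counted from the separated molecules, unless something else is named. It helps to split the saddle point into a cost and a return. The cost lies in bending each molecule: the electronic distortion energy of partner B at B3LYP-D3(BJ)/def2-SVP in the gas phase, 14.2 kcal/mol, is smaller than that of partner A, 23.9 kcal/mol. The return is an electronic interaction energy of -25.8 kcal/mol between the two distorted partners at the transition state at B3LYP-D3(BJ)/def2-SVP in the gas phase. From start to finish, the calculation gives a reaction energy that comes to -25.9 kcal/mol between the separate, relaxed molecules of the two sides, in electronic energy at B3LYP-D3(BJ)/def2-TZVP//B3LYP-D3(BJ)/def2-SVP in the gas phase. For the climb itself, one figure is a barrier of 12.4 kcal/mol above the separated molecules, in electronic energy at B3LYP-D3(BJ)/def2-SVP in the gas phase. The figure for your question is a barrier of 17.4 kcal/mol above the separated molecules, in electronic energy at B3LYP-D3(BJ)/def2-TZVP//B3LYP-D3(BJ)/def2-SVP in the gas phase. The blind forecast of 27.0 kcal/mol for the barrier in electronic energy above the separated molecules at B3LYP-D3(BJ)/def2-TZVP//B3LYP-D3(BJ)/def2-SVP in the gas phase lies 9.6 kcal/mol over the calculated value.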